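`CC(C)[C:3]([CH-:4][N+:6](C)=[CH2:7])=[C:1](C)[CH3:10]`

The bonds to be made and broken are H10-C7 and H10-C10, both at the one hydrogen H10, in the step drawn as `CC(C)[C:3]([CH-:4][N+:6](C)=[CH2:7])=[C:1](C)[CH3:10]>>CC(C)/[C:3](=[CH:4]/[N:6](C)[CH3:7])[C:1](C)=[CH2:10]`. As drawn, from left to right, this step is a [1,6] shift of hydrogen from a methyl group, cis to the dipole on the far carbon of the vinyl group, to the methylene end of a vinyl azomethine ylide, giving an N-methyl-1-aminodiene. On the left stands the vinyl azomethine ylide `[CH2:7]=[N+:6](C)[CH-:4][C:3](=[C:1](C)[CH3:10])C(C)C`, one neutral molecule with two formal charges, plus on N6 and minus on C4. On the right stands the aminodiene `[CH2:10]=[C:1](C)/[C:3](=[CH:4]\[N:6](C)[CH3:7])C(C)C`, one molecule with no formal charge. H10 starts as one of the three hydrogens of the methyl group C10, and H10-C10 breaks. C10 keeps two hydrogens as the methylene end of the diene, and C10-C1 rises to a double bond. At the other end, C7 is a methylene carbon drawn with a double bond to the cationic nitrogen N6. H10-C7 forms there, C7 becomes a methyl group on nitrogen, and N6-C7 drops to a single bond. Along the chain between them, C1-C3 drops to a single bond and C3-C4 rises to a double bond. C1 carries a second methyl group, C3 an isopropyl group, and N6 a methyl group of its own, which stands beside the new one from C7 in the product. In this class one molecule becomes another; energies, geometries and harmonic frequencies alike come from B3LYP-D3(BJ)/def2-SVP, gas phase; the two reaction energies told here are taken between the reactant and the product, each at its lowest located minimum, as the product side's energy less the reactant side's; free energies are for ideal gases at 298.15 K, each species at 1 atm; the entropy term of a correction is minus that temperature times the change of entropy, so a loss of entropy gives it a plus sign. The correction of this step is +1.1 kcal/mol: its reaction energy is -21.6 kcal/mol in electronic energy and -20.5 kcal/mol in free energy. The entropy term alone comes to +0.3 kcal/mol: as many molecules leave as entered, and what changes is mostly vibration; beside the entropy term stands +0.8 kcal/mol of zero-point energy and thermal enthalpy. Whatever the class, over 17,607 computed steps in which one molecule becomes another, the largest with 26 non-hydrogen atoms, the corrections have +0.1 kcal/mol as their median, and four in five of them lie from -1.6 kcal/mol to +3.1 kcal/mol; where no class is known, the rule by the count of molecules adds nothing to the electronic reaction energy; keep a margin of 3.0 kcal/mol. In this one class 127 steps are counted: median correction +1.4 kcal/mol, four fifths of them between +0.3 kcal/mol and +2.5 kcal/mol; this step lies inside that range. Knowing the class sharpens the estimate: add 1.4 kcal/mol to the electronic reaction energy of a further step to reach the one in free energy, margin 1.1 kcal/mol, and at least four in five of the counted corrections lie that near the median; both margins are on the correction between the two kinds of energy, neither on the level's own error; a class whose margin is over half of its median (1.1 kcal/mol on 1.4 kcal/mol) settles the correction's sign in four cases of five and leaves its size between +0.3 kcal/mol and +2.5 kcal/mol: the sign carries over, the amount does not. Here the rule by the count of molecules leaves -21.6 kcal/mol as it stands, and the calculation gives -20.5 kcal/mol: a gap of 1.1 kcal/mol, inside that rule's margin of 3.0 kcal/mol. By the class's rule the estimate is -21.6 kcal/mol plus 1.4 kcal/mol, or -20.2 kcal/mol: a gap of 0.3 kcal/mol to the computed -20.5 kcal/mol, inside that rule's margin of 1.1 kcal/mol; here the class's rule comes nearer.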